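`CC/[CH:6]=[CH:4]/[C:3](C)=[CH2:5].O=C[CH:9]=[CH2:7]`

We have two bonds to make, C5-C7 and C6-C9, and the step on the board is `CC/[CH:6]=[CH:4]/[C:3](C)=[CH2:5].O=C[CH:9]=[CH2:7]>>CC[C@@H:6]1[CH:4]=[C:3](C)[CH2:5][CH2:7][C@@H:9]1C=O`. As drawn, from left to right, this step is a Diels-Alder reaction. Let us read the carbons one by one. In the first molecule, C5 is a methylene end, C3 carries a methyl group and C6 carries an ethyl group. In the second molecule, C7 is a methylene end and C9 carries the formyl group. Going across to the product, C5-C3 and C4-C6 each drop to a single bond, C3-C4 rises to a double bond and C7-C9 drops to a single bond. None of the drawn bonds is lost outright. The product holds a six-membered ring, drawn through C5, C3, C4, C6, C9 and C7.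

Between the two sides lies a saddle point, optimised at B3LYP-D3(BJ)/def2-SVP along with the minima on both sides. There the reacting atoms form a ring of six atoms, and the shape is endo, with the formyl group s-cis to the C7-C9 double bond. How high is this saddle point, and how far apart are the two sides in energy? What do other levels give for these same structures?

What follows is electronic energy at B3LYP-D3(BJ)/def2-SVP in the gas phase, with each barrier counted from the separated molecules, wherever nothing else is named. The calculation places the saddle point at a 7.3 kcal/mol barrier above the separated molecules, in electronic energy at B3LYP-D3(BJ)/def2-SVP in the gas phase. For the whole step we write down a -42.4 kcal/mol reaction energy between the separate, relaxed molecules of the two sides, in electronic energy at B3LYP-D3(BJ)/def2-SVP in the gas phase.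

Each of the other levels is a single point on these structures. We take ωB97X-D/def2-SVP next, which keeps the basis set and changes the functional. This single point carries an 11.3 kcal/mol barrier above the separated molecules, in electronic energy at ωB97X-D/def2-SVP//B3LYP-D3(BJ)/def2-SVP in the gas phase. For the two sides, we now have a -50.7 kcal/mol reaction energy between the separate, relaxed molecules of the two sides, in electronic energy at ωB97X-D/def2-SVP//B3LYP-D3(BJ)/def2-SVP in the gas phase. Set against B3LYP-D3(BJ)/def2-SVP, ωB97X-D/def2-SVP//B3LYP-D3(BJ)/def2-SVP raises the barrier, counted from the separated molecules, by 4.0 kcal/mol; both barriers are in electronic energy in the gas phase.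

Last on the board comes the remaining single point. Here the saddle point stands at a 13.6 kcal/mol barrier above the separated molecules, in electronic energy at ωB97X-D/6-311+G(d,p)//B3LYP-D3(BJ)/def2-SVP in the gas phase. The two sides are separated by a -44.9 kcal/mol reaction energy between the separate, relaxed molecules of the two sides, in electronic energy at ωB97X-D/6-311+G(d,p)//B3LYP-D3(BJ)/def2-SVP in the gas phase. Set against B3LYP-D3(BJ)/def2-SVP, ωB97X-D/6-311+G(d,p)//B3LYP-D3(BJ)/def2-SVP raises the barrier, counted from the separated molecules, by 6.3 kcal/mol; both barriers are in electronic energy in the gas phase.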